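In `C[C@@H:4]1[C:5](c2ccoc2)=[CH:8][CH2:7][S:3]1(=O)=O`, C4 carries a methyl group and one hydrogen and is a stereocentre, and its ring neighbour C5 carries a furan ring, attached through a carbon that has no bond to the furan oxygen. A double bond joins C5 to C8, which bears one hydrogen. C7 is a methylene group between C8 and S3. S3 bears two oxygens, each drawn with a double bond, and its bonds to C4 and C7 close the ring. That ring is made of five atoms, one sulfur and four carbons. In the reaction, C4-S3 breaks and C7-S3 breaks, which opens the ring and releases the sulfur with its two oxygens as `O=S=O`. In the remaining carbon chain, C4-C5 rises to a double bond, C8-C7 rises to a double bond, and C5-C8 drops to a single bond. The new diene is `[CH2:7]=[CH:8]/[C:5](=[CH:4]/C)c1ccoc1`, in which C4 is a double-bonded carbon bearing the methyl group and C7 is a methylene end.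

This reaction's class has a card (the numbers of one class's reactions, counted together), which rests on 34 reactions of our own computing; each is, as drawn, a cheletropic loss of sulfur dioxide from a 3-sulfolene to a diene; these reactions all start from a 2-methyl-3-sulfolene with a group at position 3, or a 2-phenyl-3-sulfolene with a group at position 3 or 4; for each the path counted is the one that forms the new stereogenic double bond in the (Z) form. The level is ωB97M-V/def2-TZVP//B3LYP-D3(BJ)/def2-SVP in the gas phase, the energies are electronic, and a barrier counts from the minimum at the reactant end of the path. From 31.9 kcal/mol to 37.2 kcal/mol run the middle eight tenths of the card's barriers; the median of all is 33.0 kcal/mol. The card checks itself: one member is left out and estimated by the median of the rest, and so each in turn; the mean miss is 1.5 kcal/mol, and 74% of the members are met within two kcal/mol. The card's estimate for this reaction, made without it, comes to 32.9 kcal/mol. The calculation on this reaction itself puts the barrier at 34.4 kcal/mol. Against the card's middle eight tenths this barrier lies inside the span. The estimate is 1.5 kcal/mol too low; this miss is about as large as the card's mean error, 1.5 kcal/mol. The card tells the two breaking bonds by their length: in each of its reactions the shorter one and the longer one; at the saddle point, the card has the shorter breaking bond (C4-S3 here) between 2.17 Å and 2.29 Å in eight of ten reactions and estimates 2.21 Å; calculated: 2.16 Å; the card has the longer breaking bond (C7-S3 here) between 2.36 Å and 2.52 Å in eight of ten reactions and estimates 2.41 Å; calculated: 2.42 Å.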